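The bonds to be made in `C[C:2](C)=[S+:3][O-:8].c1csc([C:5]#[CH:9])c1>>C[C:2]1(C)[S:3][O:8][CH:9]=[C:5]1c1cccs1` are C2-C5 and O8-C9, and no sigma bond has to be broken: what goes is one pi bond in each of C2-S3 and C5-C9. As drawn, from left to right, this step is a 1,3-dipolar cycloaddition of a sulfine (a thiocarbonyl oxide) to an alkyne. On the left stand two molecules. The sulfine carries two methyl groups on its carbon C2, which is double-bonded to S3; S3 is drawn with a formal positive charge, and O8, attached to it, with a formal negative charge. The alkyne is a terminal one: C9 bears a hydrogen, and C5 bears a thiophene ring, attached through the ring carbon next to the thiophene sulfur. On the right stands one neutral molecule, a ring of five atoms in the order C2, S3, O8, C9, C5. C2-C5 joins C2, which now has four carbon and sulfur neighbours and no multiple bond, to the alkene carbon that holds the thiophene ring. O8-C9 joins the oxygen to the alkene carbon that holds the hydrogen. C2-S3 drops to a single bond. C5-C9, a triple bond on the left, is a double bond on the right. The formal charges on S3 and O8 are absent from the product as drawn. The two reaction energies told here are taken between the separate, relaxed molecules of the two sides, as the product side's energy less the reactant side's; in this class two molecules become one; everything here is at B3LYP-D3(BJ)/def2-SVP in the gas phase, the geometries and harmonic frequencies too. A correction of +4.4 kcal/mol leads from this step's reaction energy of -58.1 kcal/mol in electronic energy to -53.7 kcal/mol with zero-point energy. Every vibration keeps some energy even at absolute zero, its zero-point energy; where two molecules join, part of their translation and rotation turns into new vibrations, which add to the product side's zero-point energy. Across all classes, over 22,029 computed steps in which two molecules become one (none larger than 28 non-hydrogen atoms), the corrections centre on a median of +4.5 kcal/mol, with four in five between +3.4 kcal/mol and +5.6 kcal/mol; so a step of no known class is estimated by its electronic reaction energy plus 4.5 kcal/mol, with 1.1 kcal/mol as the margin. That count is mostly of cycloadditions, though, and a whole class of any kind can lie outside its margin. Counting this class alone, 679 steps give a median correction of +4.3 kcal/mol, four in five between +3.8 kcal/mol and +4.8 kcal/mol; this step lies inside that range. For a further step of the class: add 4.3 kcal/mol to its electronic reaction energy to obtain the one with zero-point energy; margin 0.5 kcal/mol, as far as that range reaches from the median; both margins are on the correction between the two kinds of energy, neither on the level's own error. For this step the coarser estimate is -53.6 kcal/mol, the computed value -53.7 kcal/mol: 0.1 kcal/mol away, inside the coarser rule's margin of 1.1 kcal/mol. The class's rule, worked likewise: -58.1 kcal/mol plus 4.3 kcal/mol gives -53.8 kcal/mol, 0.1 kcal/mol from the computed -53.7 kcal/mol, inside the class's margin of 0.5 kcal/mol; on this step neither rule is the closer. A basis as small as def2-SVP describes oxidised sulfur poorly. This step's electronic reaction energy is better taken from ωB97M-V/def2-TZVP, which on the same geometries gives -46.7 kcal/mol.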